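`C[C:7]([CH3:6])=[C:9](C)[C:4](c1ccco1)=[O:8]`

H6-O8 has to form and H6-C6 has to break in `C[C:7]([CH3:6])=[C:9](C)[C:4](c1ccco1)=[O:8]>>C[C:7](=[CH2:6])/[C:9](C)=[C:4](/c1ccco1)[OH:8]`. The step drawn here, read from left to right, is a [1,5] sigmatropic shift of hydrogen from a methyl group, cis to the carbonyl group, to the oxygen of an enone or enal, giving a dienol. The reactant is a ketone: C4 carries the carbonyl oxygen O8, a furan ring joined through the ring carbon next to the ring oxygen, and C9. C7 and C9 share the carbon-carbon double bond of the enone. C9 bears one methyl group beside its link to C4. C7 bears two methyl-type carbons: a plain methyl group and C6, which holds H6. H6 leaves C6 and ends up on O8, and the bonds along the chain between them change as well: C6-C7 rises to a double bond, C7-C9 drops to a single bond, C9-C4 rises to a double bond, and C4-O8 drops to a single bond. New in the product are the methylene end at C6, with two hydrogens on it, and the hydroxyl group at O8, which stands on C4, cis to C7 across the C9-C4 double bond. Counted from the reactant at its lowest located minimum: electronic energies, gas phase, geometries from B3LYP-D3(BJ)/def2-SVP throughout. 29.6 kcal/mol at M06-2X/def2-TZVP, 30.6 kcal/mol at ωB97M-V/def2-TZVP: this step's barrier moves by +1.0 kcal/mol between the two. In its class the 225 steps computed alike have a median move of +0.5 kcal/mol; between +0.2 kcal/mol and +0.8 kcal/mol fall eight of ten moves: this step lies over the upper end of that span. The class's median added to the barrier at M06-2X/def2-TZVP estimates the barrier at ωB97M-V/def2-TZVP for a next step computed alike, 0.3 kcal/mol being the allowance: of the steps counted, eight of ten or more bear that out. Taken as it is, this step's barrier at M06-2X/def2-TZVP misses the one at ωB97M-V/def2-TZVP by 1.0 kcal/mol; the class's median added gives a sum of 30.1 kcal/mol, 0.5 kcal/mol away: outside the allowance. The 225 steps counted include this step.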